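A: We stand at the reactant end of the path, with a small ring in hand. The step as drawn is `COc1cccc([C@:1]2(C)[CH2:3][CH:6]=[N:2]2)c1>>COc1cccc(/[C:1](C)=[N:2]/[CH:6]=[CH2:3])c1`.

B: What exactly does the left side hold?

A: A four-membered ring. Going round it, C1 is bonded to C3, C3 to C6, C6 to N2, and N2 back to C1. C1 also carries a methyl group and a phenyl ring with a methoxy group on it. C3 is a methylene carbon, C6 carries one hydrogen, and C6-N2 is drawn double.

B: And the right side?

A: The four-membered ring has gone, and a chain runs from C1 through N2 and C6 to C3. C3-C1 breaks. C3-C6 rises to a double bond, N2-C1 rises to a double bond, and C6-N2 drops to a single bond. As drawn, from left to right, this step is a four-electron ring opening of a 1-azetine.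

B: Which neighbours does each atom keep?

A: N2 stays bonded to C1 and to C6, and C6 stays bonded to C3. C1 keeps its methyl group and its phenyl ring. The methoxy group is drawn alike on both sides.

B: Then let us walk the path. Which conventions hold for the numbers?

A: For the energies, what follows is electronic energy at B3LYP-D3(BJ)/def2-SVP in the gas phase wherever nothing else is named, with each barrier counted from the minimum at the reactant end of the path. Bond orders are Wiberg bond orders in the IAO basis.

B: Where does the transition state lie?

A: The transition state comes at 47% of the stretch of the path in which the bonds change.

B: How far has the bond change come there?

A: Judged by how far the bond change has come at the transition state, 49% (under 40% early, over 60% late), the transition state is central; the per cent of the stretch says where it lies on the way, which is another measure.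

B: What do C3 and C1 show at that point?

A: 47% into the stretch of the path in which the bonds change, the electronic energy at B3LYP-D3(BJ)/def2-SVP in the gas phase stands at 30.3 kcal/mol above the minimum at the reactant end of the path; C3-C1 is 2.16 Å long (bond order 0.52).

B: How high is the barrier?

A: The calculation gives a 30.3 kcal/mol barrier in electronic energy above the minimum at the reactant end of the path at B3LYP-D3(BJ)/def2-SVP in the gas phase. Beside it stands a 35.2 kcal/mol barrier in electronic energy above the minimum at the reactant end of the path at ωB97M-V/def2-TZVP//B3LYP-D3(BJ)/def2-SVP in the gas phase.

B: At which point is C3-C1 half changed?

A: C3-C1 is half changed at 48% of the stretch of the path in which the bonds change. Along the path the bonds change in one stage.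

B: And C3-C1 on the product side of the transition state?

A: 97% into the stretch of the path in which the bonds change, the electronic energy at B3LYP-D3(BJ)/def2-SVP in the gas phase stands at 12.6 kcal/mol above the minimum at the reactant end of the path; C3-C1 is 2.56 Å long (bond order 0.10). At 97% of that stretch the path is not yet at its end: the energy there lies 24.2 kcal/mol above the minimum at the product end of the path. The step comes out with a -11.6 kcal/mol reaction energy in electronic energy between the minima at the two ends of the path at B3LYP-D3(BJ)/def2-SVP in the gas phase.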